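How high is the barrier for `O=C1Nc2ccccc2[C@@](c2cccc(O)c2)([OH:4])[C@H]1O.CN(C)c1cc[n+:5]([C:8](C)=O)cc1.CC(C)C(=O)[O-:2]>>C[C:8](=O)[O:4][C@]1(c2cccc(O)c2)c2ccccc2NC(=O)[C@@H]1O.CC(C)C(=O)[OH:2].CN(C)c1cc[n:5]cc1`, and how long are the changing bonds at its transition state?

The forecaster pictured at once that O4 would attack the acetyl carbon C8. It expected that O2 would take up H4 and that the neutral pyridine would leave C8. In kind, the step is an acyl transfer from an acyl pyridinium ion to an alcohol, with a carboxylate taking the proton.

Let us read the drawing together, slowly. C8 is the carbonyl carbon of the acetyl group and is bonded to the ring nitrogen N5 of the cation. O4 is the hydroxyl oxygen on the tertiary carbon of the substrate, and it carries H4. O2 is an oxygen of the isobutyrate anion. In the products, O4-C8 and H4-O2 are new bonds, while C8-N5 and O4-H4 are lost.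

Now follow the forecaster's thinking on how hard the step should be. The forecaster reasoned that the partners should lie as a tight ion pair. It judged that the carboxylate would be a powerful base but well anchored in that pair. It argued that a tertiary alcohol flanked by an aryl group and the fused ring should make approach to C8 difficult and raise the barrier. It expected the very electrophilic acylpyridinium and the good neutral leaving group to offset that cost. It thought that the neutralising of charge should favour a fairly easy step.

The bonds came next in its reasoning. The forecaster reasoned that an unassisted tertiary alkoxide would be far too basic next to a carboxylate. It concluded that the proton should be largely delivered to O2 once O4 bonds substantially to C8. It judged that the bond from C8 to N5 would be long and weak in the cation. It expected the pyramidalisation at C8 and the building oxygen bond to stretch that bond noticeably, with the pyridine departing but not gone.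

Here is what the calculation has to say. The neural network potential OrbMol v2 supplied both energies and geometries. The potential approximates ωB97M-V with def2-TZVPD. A small network trained on related steps at the potential's target DFT level corrected each electronic energy. Barriers count from the path's first minimum, as gas-phase electronic energy; at the reactant end the molecules lie together as one complex.

Your first question was the height. The calculation returns an 18.3 kcal/mol barrier; the blind guess of 13.0 kcal/mol for the barrier lies 5.3 kcal/mol under the calculated value. For the step as a whole, it gives a -11.9 kcal/mol reaction energy, between the two end minima, with the products together as one complex. Only one starting conformer and arrangement of the partners was followed.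

Let us take the bonds one at a time. Wiberg bond orders are those of GFN2-xTB. The new bond to the acetyl carbon comes with an O4-C8 bond order of 0.33 in the transition structure, and its distances are O4-C8 at 1.97 Å at the transition state and O4-C8 at 1.34 Å at the path's end.

Now the proton. The hydroxyl bond carries an O4-H4 bond order of 0.22 in the transition structure. Its distances are O4-H4 at 0.99 Å in the path's first minimum and O4-H4 at 1.40 Å at the saddle point. On the isobutyrate side, the calculation assigns an H4-O2 bond order of 0.61. The product distance there is H4-O2 at 1.01 Å at the end of the path. The computed saddle point places H4-O2 at 1.07 Å at the transition state; the forecast of 1.08 Å for H4-O2 is 0.01 Å longer than the calculated value.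

The leaving group is the final question. Its bond carries a C8-N5 bond order of 0.85. The calculation places C8-N5 at 1.45 Å in the path's first minimum. It then places C8-N5 at 1.51 Å at the saddle point; the forecast of 1.80 Å for C8-N5 is 0.29 Å longer than the calculated value. The electronic energies contain no zero-point energy, while a hydrogen moves in this step. A hydrogen bond that is not drawn joins the former H4 to N5 at the end. The drawing leaves out a hydrogen bond from a hydroxyl hydrogen that stays on its atom to a carbonyl oxygen (one bond from C8), present at the saddle point and at the end. The drawing leaves out a hydrogen bond from a hydrogen on nitrogen that stays on its atom to an oxygen (two bonds from O2), present at the start and at the end. The path ends with the pyridine off the carbon, and a shallow adduct in between cannot be ruled out at the reference level.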